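Notes to self on what "the barrier" means for one cycloaddition. Start with the drawing: `CC[C:3](C)=[N+:5]=[N-:4].C[C:2]#[C:7]Br>>CC[C@@:3]1(C)[N:5]=[N:4][C:7](Br)=[C:2]1C`. In the diazo compound `CC[C:3](C)=[N+:5]=[N-:4]`, C3 carries an ethyl and a methyl group and is double-bonded to N5, which bears the formal plus charge; N4 sits at the end with the formal minus charge. In the alkyne `C[C:2]#[C:7]Br`, C2 carries a methyl group and C7 carries the bromine. The C3-C2 bond forms and the N4-C7 bond forms, so a ring closes. The reacting atoms make a ring of five at the transition state. C2-C7 drops to a double bond, and C3-N5 drops to a single bond. In the product `CC[C@@:3]1(C)[N:5]=[N:4][C:7](Br)=[C:2]1C`, C3 has four carbon or nitrogen neighbours and no hydrogen.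

What would one say from the structures alone? The forecaster reasoned that two alkyl groups make the diazo carbon a good nucleophilic end, which should bring the barrier down. It thought that the bromine pulls electron density out of the alkyne, and that this should help the carbon end attack C2 while the nitrogen closes onto C7. Against that, the forecaster expected a cost from bringing a carbon with two alkyl groups up to a carbon with its own methyl group. It also expected a cost for bending both the alkyne and the diazo unit. For the reaction energy, the forecaster argued that trading pi bonds for two new sigma bonds should release plenty of energy. It assumed that the saturated ring carbon denies the ring any special cyclic stabilisation, and that this should temper the release.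

Now the numbers, with the convention stated up front: what follows is electronic energy at ωB97M-V/def2-TZVP on geometries from B3LYP-D3(BJ)/def2-SVP in the gas phase wherever nothing else is named, with each barrier counted from the separated molecules. For this saddle point the calculation finds a barrier in electronic energy above the separated molecules at ωB97M-V/def2-TZVP//B3LYP-D3(BJ)/def2-SVP in the gas phase that comes to 13.0 kcal/mol. On the height of the climb, the blind forecast of 16.0 kcal/mol for the barrier in electronic energy above the separated molecules at ωB97M-V/def2-TZVP//B3LYP-D3(BJ)/def2-SVP in the gas phase was 3.0 kcal/mol too high. The product side comes out with a -65.5 kcal/mol reaction energy in electronic energy between the separate, relaxed molecules of the two sides at ωB97M-V/def2-TZVP//B3LYP-D3(BJ)/def2-SVP in the gas phase. The blind forecast of -42.0 kcal/mol for the reaction energy in electronic energy between the separate, relaxed molecules of the two sides at ωB97M-V/def2-TZVP//B3LYP-D3(BJ)/def2-SVP in the gas phase was 23.5 kcal/mol too high.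

Same geometries, other levels. Set side by side, on the geometries optimised at B3LYP-D3(BJ)/def2-SVP, the saddle point's and those of the minima on both sides, the barrier in electronic energy above the separated molecules in the gas phase comes to 10.2 kcal/mol at B3LYP-D3(BJ)/def2-SVP, 15.0 kcal/mol at M06-2X/def2-TZVP, 10.2 kcal/mol at PBE0-D3(BJ)/def2-SVP, 11.6 kcal/mol at PBE0-D3(BJ)/def2-TZVP and 13.0 kcal/mol at ωB97M-V/def2-TZVP. Now the shifts, one at a time. For the first, in electronic energy in the gas phase, the change from B3LYP-D3(BJ)/def2-SVP to PBE0-D3(BJ)/def2-SVP//B3LYP-D3(BJ)/def2-SVP moves the barrier, counted from the separated molecules, by 0.0 kcal/mol, which counts as about the same. For the second, in electronic energy in the gas phase, the change from B3LYP-D3(BJ)/def2-SVP to PBE0-D3(BJ)/def2-TZVP//B3LYP-D3(BJ)/def2-SVP raises the barrier, counted from the separated molecules, by 1.4 kcal/mol. Next, in electronic energy in the gas phase, the change from B3LYP-D3(BJ)/def2-SVP to M06-2X/def2-TZVP//B3LYP-D3(BJ)/def2-SVP raises the barrier, counted from the separated molecules, by 4.8 kcal/mol.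

The medium comes at the end of these notes. For toluene, going from the gas phase to a conductor-like polarizable continuum model of toluene at B3LYP-D3(BJ)/def2-SVP, in electronic energy, moves the barrier, counted from the separated molecules, by 0.1 kcal/mol, which counts as about the same, and going from the gas phase to the SMD (solvation model based on density) continuum model of toluene at B3LYP-D3(BJ)/def2-SVP, in electronic energy, moves the barrier, counted from the separated molecules, by 0.5 kcal/mol, which counts as about the same. For acetonitrile, going from the gas phase to a conductor-like polarizable continuum model of acetonitrile at B3LYP-D3(BJ)/def2-SVP, in electronic energy, moves the barrier, counted from the separated molecules, by 0.0 kcal/mol, which counts as about the same, and going from the gas phase to the SMD (solvation model based on density) continuum model of acetonitrile at B3LYP-D3(BJ)/def2-SVP, in electronic energy, moves the barrier, counted from the separated molecules, by 0.2 kcal/mol, which counts as about the same.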